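`O=[C:5]1[CH2:9][CH:1]=[C:8](C(F)(F)F)[CH2:6][O:3]1>>O=[C:5]=[O:3].FC(F)(F)[C:8]([CH:1]=[CH2:9])=[CH2:6]` and `C[Si](C)(C)[C:8]1=[CH:1][CH2:9][C:5](=O)[O:3][CH2:6]1>>C[Si](C)(C)[C:8]([CH:1]=[CH2:9])=[CH2:6].O=[C:5]=[O:3]`.

One class holds both reactions shown: taken from left to right as drawn, either one is a retro-hetero-Diels-Alder loss of carbon dioxide from a 3,6-dihydro-2-pyranone to a diene.

The single change between the two structures is the group on C8: the trifluoromethyl member carries a trifluoromethyl group there, the trimethylsilyl member a trimethylsilyl group. The left-hand side of each reaction is one molecule, a six-membered ring with one oxygen atom in the ring and a carbonyl group on it. Around the ring stand C5, C9, C1, C8, C6 and O3; C5 bears the carbonyl oxygen, and a double bond joins C1 and C8. The right-hand side is two molecules, carbon dioxide and an open-chain diene. Two ring bonds are gone there: C9-C5 breaks and C6-O3 breaks. Carbon dioxide holds C5, O3 and the carbonyl oxygen, and O3-C5 rises to a double bond. The diene holds C9, C1, C8 and C6 as a chain: C9-C1 rises to a double bond, C8-C6 rises to a double bond, and C1-C8 drops to a single bond. On both sides the changed group stands on C8, an atom whose bonds change: a doubly bonded ring carbon on the left-hand side, an inner carbon of the diene on the right-hand side. Of the bonds that break, C6-O3 lies one bond from C8, and C9-C5 two bonds from it.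

Lower means further towards the negative; at 1.0 kcal/mol or less apart, two reaction energies are too close to call; reactants and products keep their gas-phase structures, and the solvent model is applied to these in a single-point calculation; right-hand side less left-hand side, taken between the separate, relaxed molecules of the two sides: that is either member's reaction energy; neither the kind of energy nor the level changes: each number is an electronic reaction energy at B3LYP-D3(BJ)/def2-SVP. The reaction energies in the gas phase are 2.7 kcal/mol (the trifluoromethyl member) and 4.3 kcal/mol (the trimethylsilyl member): a difference of 1.6 kcal/mol, and the trifluoromethyl member lies lower. The trifluoromethyl member has a reaction energy of 6.2 kcal/mol in a conductor-like polarizable continuum model of acetonitrile, the trimethylsilyl member one of 8.2 kcal/mol; the trifluoromethyl member's reaction energy is the lower of the two, by 2.0 kcal/mol. Run the trimethylsilyl member's reaction forwards and the trifluoromethyl member's backwards, on paper: the energy of that exchange is the trimethylsilyl member's reaction energy less the trifluoromethyl member's. On going from the gas phase to the conductor-like model of acetonitrile the reaction energy of the trifluoromethyl member shifts by +3.5 kcal/mol, the one of the trimethylsilyl member by +3.9 kcal/mol; the difference between the two changes by 0.4 kcal/mol, from +1.6 kcal/mol to +2.0 kcal/mol. Within the class (300 counted pairs from 247 reactions), signs aside, the median is 3.2 kcal/mol for a reaction energy's shift and 0.5 kcal/mol for a difference's change, and 1.0 kcal/mol bounds the change in eight pairs out of ten; ranking is possible in the gas phase for 215 pairs: in the conductor-like model of acetonitrile the ranking comes out the same in 198, opposite in 1, too close to call in 16; this pair is part of that count. On a further pair from this class, the difference in the gas phase is kept as the estimate in the conductor-like model of acetonitrile, with 1.0 kcal/mol either way covering eight cases out of ten; the ranking is kept in 198 of 215 ranked pairs; single reaction energies are shifted at least twice as much, 3.2 kcal/mol against 0.5 kcal/mol in the median; what is measured is the change of medium, not the error of the continuum model. For this pair the rule is off by 0.4 kcal/mol, a miss within the 1.0 kcal/mol that covers eight pairs in ten; the ranking is the same both times: the trifluoromethyl member lies lower in the gas phase and in the conductor-like model of acetonitrile.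

How often such an estimate holds was counted on some computed cases of the class; for further cases it may hold less often.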